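Two aryl groups share this step, a fused heteroaryl on palladium and a fluorophenyl ring on boron: `[Pd+:5](<-[P:2](C(C)(C)C)(C(C)(C)C)C)([c:4]1nc(N)nc2n(Cc3c(c(OC)c(C)cn3)C)c(=O)c(=O)[nH]c21)<-[OH:3][B-:6]1(OCCO1)[c:1]1ccc(F)cc1>>[Pd:5](<-[OH:3][B:6]1OCCO1)([c:1]1ccc(cc1)F)(<-[P:2](C(C)(C)C)(C)C(C)(C)C)[c:4]1nc(nc2c1[nH]c(=O)c(n2Cc1c(C)c(OC)c(cn1)C)=O)N`. The heteroaryl reaches Pd5 through C4, a carbon of a six-membered ring with two ring nitrogens and an amino group. That ring is fused to a second six-membered ring with two adjacent carbonyl groups, one ring nitrogen bearing hydrogen and another bearing a methylene link to a substituted pyridine. The fluorophenyl ring holds B6 at C1, with fluorine para to that carbon. B6 also carries a five-membered ring closed by two oxygens and an ethylene bridge, together with the hydroxyl oxygen O3, which gives both electrons to Pd5. The phosphine is di-tert-butylmethylphosphine, bound through P2. The group in motion is the fluorophenyl ring, while the heteroaryl stays on Pd5. The drawing shows a transmetalation from boron to palladium. The drawing gives the bonds at the two ends, and the path between them comes from calculation. OrbMol v2 (a neural network potential) yielded both energies and geometries. Three questions stay open in the drawing. Where does C1 sit before the step begins? Which atoms face each other around the metal? How far does C1 travel between its two partners? The drawing leaves it out, but C1 bridges B6 and Pd5 from the start. The bridge closes a four-membered ring of Pd5, O3, B6 and C1. Around Pd5, C1 faces P2 and O3 faces C4 in the transition state. In the form it leaves Pd5-C1 is 2.31 Å, at the saddle point 2.14 Å, in the form it reaches 2.05 Å. In the form it leaves C1-B6 is 1.64 Å, at the transition state 2.00 Å. The angle Pd5-C1-B6 is 85° in the form it leaves and 76° at the saddle point. The bond Pd5-C1 is completed, and C1-B6 is lost. What happens meanwhile at the neighbouring bonds? B6-O3 reads 1.46 Å in the transition structure, against 1.57 Å in the form it leaves and 1.39 Å in the form it reaches. Pd5-P2 runs from 2.28 Å through 2.33 Å at the saddle to 2.40 Å. Pd5-C4 is 1.96 Å at the saddle point, against 1.97 Å in the form it leaves and 1.96 Å in the form it reaches. The potential imitates ωB97M-V/def2-TZVPD. How much does the passage cost, and where does it end? Gas-phase electronic energy is meant, measured from the starting minimum. The step demands a climb of 10.3 kcal/mol to the saddle point. The path began from a single initial conformer. The end lies 2.9 kcal/mol below the start, which leaves a barrier of 13.2 kcal/mol for the way back. Just this one step of the cycle was computed.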